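Start with the drawn structure of `C[CH2:3][C@H:9](N)[C:8](C)=O`. C9 is the carbon that bears the amino group. On one side it is joined to C8, the carbonyl carbon of an acetyl group, which also carries a methyl group. On the other side it is joined to C3, a methylene carbon that carries a methyl group and the hydrogen H3.

The labelled equation is `C[C:8](=O)[C@@H:9](N)[CH2:3]C>>C/[CH:3]=[CH:9]\N.C[CH:8]=O`. The products are the enamine `C/[CH:3]=[CH:9]\N` and acetaldehyde, `C[CH:8]=O`. To get there, C9-C8 breaks and the acetyl carbon leaves the chain. C3-H3 breaks as well, and C8-H3 forms, so the hydrogen ends up on the carbonyl carbon as the aldehyde hydrogen. C9-C3 rises to a double bond, with the amino group on one end and the methyl group on the other.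

At the saddle point the reacting atoms C8, C9, C3 and H3 form a ring of four atoms. The saddle point and the minima on both sides of it were optimised at B3LYP-D3(BJ)/def2-SVP in the gas phase; each further level is a single point on those geometries.

Two things are open for a chemist who reads such a result. How high is the barrier for this fragmentation? And by how much does the answer depend on the level named beside it?

A word on conventions comes before any energy: energies are given in electronic energy at B3LYP-D3(BJ)/def2-SVP in the gas phase, unless something else is named, and a barrier is counted from the minimum at the reactant end of the path.

The shifts come ahead of the barriers themselves. In electronic energy in the gas phase, the change from B3LYP-D3(BJ)/def2-SVP to M06-2X/def2-TZVP//B3LYP-D3(BJ)/def2-SVP raises the barrier, counted from the minimum at the reactant end of the path, by 1.9 kcal/mol. Then the other single-point level: in electronic energy in the gas phase, the change from B3LYP-D3(BJ)/def2-SVP to ωB97M-V/def2-TZVP//B3LYP-D3(BJ)/def2-SVP raises the barrier, counted from the minimum at the reactant end of the path, by 2.4 kcal/mol.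

Now the absolute values, in the same order of levels. The calculation finds that the barrier in electronic energy above the minimum at the reactant end of the path in the gas phase, always with the saddle point and the minima on both sides as optimised at B3LYP-D3(BJ)/def2-SVP, comes to 71.4 kcal/mol at B3LYP-D3(BJ)/def2-SVP, 73.2 kcal/mol at M06-2X/def2-TZVP and 73.7 kcal/mol at ωB97M-V/def2-TZVP.

What does the fragmentation cost between the two ends of the path? With the geometry's own level the answer is a reaction energy of 19.0 kcal/mol in electronic energy between the minima at the two ends of the path at B3LYP-D3(BJ)/def2-SVP in the gas phase. The next level yields a reaction energy of 20.1 kcal/mol in electronic energy between the minima at the two ends of the path at M06-2X/def2-TZVP//B3LYP-D3(BJ)/def2-SVP in the gas phase. For the remaining level the computed value is a reaction energy of 21.4 kcal/mol in electronic energy between the minima at the two ends of the path at ωB97M-V/def2-TZVP//B3LYP-D3(BJ)/def2-SVP in the gas phase.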